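`C[C:4]#[CH:9].c1coc([S:7][OH:8])c1`

Both reactions start from the same alkyne, `C[C:4]#[CH:9]`, in which C4 bears the methyl group and C9 is the terminal carbon. Both sulfur compounds carry S7, bonded to O8, which holds H8. The reaction as drawn for the 2-furyl member is `C[C:4]#[CH:9].c1coc([S:7][OH:8])c1>>C[C:4](=[CH2:9])[S@:7](c1ccco1)=[O:8]`. H8 moves from O8 to C9: C9-H8 forms and O8-H8 breaks, C4-S7 forms in the same step, S7-O8 rises from a single to a double bond, and C9-C4 drops from a triple to a double bond. The one change is the group on S7: a 2-furyl ring in `c1coc([S:7][OH:8])c1`, a cyclopentyl ring in `C1CCC([S:7][OH:8])C1`. Each group is a ring of five atoms, the 2-furyl ring with one oxygen among them, the cyclopentyl ring with carbon alone. The group sits directly on S7, an atom that gains a bond in this step. What does the exchange do to the barrier? Which bonds at the transition state differ between the members, and what charge does S7 carry there? Where does each reaction end? For the energies, here the level is ωB97M-V/def2-TZVP//B3LYP-D3(BJ)/def2-SVP in the gas phase, energies are told in electronic energy and a barrier is measured from the separated molecules, save where something else is named. In the calculation, from the cyclopentyl member to the 2-furyl member the barrier in electronic energy above the separated molecules at ωB97M-V/def2-TZVP//B3LYP-D3(BJ)/def2-SVP in the gas phase goes up by 4.0 kcal/mol, from 13.7 kcal/mol to 17.7 kcal/mol. Beside this pair of barriers stands a second pair, where the barrier in electronic energy above the separated molecules at B3LYP-D3(BJ)/def2-SVP in the gas phase for the cyclopentyl member, 7.5 kcal/mol, is lower than that for the 2-furyl member, 10.8 kcal/mol. Turning to the transition states, the charges are IAO charges and the bond orders are of Wiberg's kind, in the IAO basis, at B3LYP-D3(BJ)/def2-SVP. The group stands on S7, and the bond to ask about next is C4-S7. How long is it at each saddle point? C4-S7 at the transition state of the 2-furyl member, 2.45 Å, is longer than that bond at the transition state of the cyclopentyl member, 2.39 Å. O8 is the neighbour of S7, and O8-H8 is the next bond to look at. Here O8-H8 at the transition state of the cyclopentyl member, 1.17 Å, is shorter than that bond at the transition state of the 2-furyl member, 1.21 Å. C9 takes up H8, and for this new bond C9-H8 at the transition state of the cyclopentyl member, 1.44 Å, is longer than that bond at the transition state of the 2-furyl member, 1.38 Å. How evenly do the bonds change within each member? At the transition state of the 2-furyl member, C9-H8 and C4-S7 are about equally far along, and O8-H8 and C9-H8 are about equally far along at the transition state of the 2-furyl member. O8-H8 and C9-H8 are about equally far along at the transition state of the cyclopentyl member. As for the position on the path, the transition state is central in both members. On S7 itself, the charge on S7 at the transition state of the 2-furyl member, 0.64 e, is more positive than that at the transition state of the cyclopentyl member, 0.57 e. Around it, the two members are about the same in the charge on C9, the charge on O8 and the charge on H8, all at the transition state. The step ends in `[CH2:9]=[C:4](C)[S@@:7](=[O:8])c1ccco1` for the 2-furyl member and in `[CH2:9]=[C:4](C)[S@@:7](=[O:8])C1CCCC1` for the cyclopentyl member. As computed, the reaction energy in electronic energy between the separate, relaxed molecules of the two sides at ωB97M-V/def2-TZVP//B3LYP-D3(BJ)/def2-SVP in the gas phase for the 2-furyl member, -23.8 kcal/mol, is higher than that for the cyclopentyl member, -30.9 kcal/mol. Does the C4-S7 distance at the transition state go along with the barrier in this pair? In this pair the lower barrier in electronic energy above the separated molecules at ωB97M-V/def2-TZVP//B3LYP-D3(BJ)/def2-SVP in the gas phase goes with the shorter C4-S7 distance at the transition state.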